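The first thing the forecaster thought about in `C[N+:5](=[CH2:3])[N-:2]C(=O)C(F)(F)F.C[C:6](CO)=[CH2:4]>>C[N:5]1[CH2:3][CH2:4][C@@:6](C)(CO)[N:2]1C(=O)C(F)(F)F` was the trifluoroacetyl group on N2. The step drawn here, read from left to right, is a 1,3-dipolar cycloaddition of an azomethine imine to an alkene. Partner A is `[CH2:3]=[N+:5](C)[N-:2]C(=O)C(F)(F)F`, which bears N2, C3 and N5, and partner B is `[CH2:4]=[C:6](C)CO`, which bears C4 and C6. N5 carries a methyl group and a formal plus charge, and it stands between C3 and N2, which carries the formal minus charge. C6 bears a methyl and a hydroxymethyl group, and C4 is a bare methylene end. Two bonds form, C3-C4 and N2-C6, while C3-N5 and C4-C6 each drop to a single bond. The product is a five-membered ring.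

The forecaster reasoned that the trifluoroacetyl group would pull electron density away from N2 and lower the HOMO of the dipole. That should leave an electrophilic dipole with C3 as its reactive end. The forecaster expected only weak donation from the alkene and judged C4 its more nucleophilic carbon. C3-C4 was expected to be clearly shorter than N2-C6 at the transition state. The forecaster argued that N2-C6 would lag because C6 would have to become a quaternary carbon. The forecaster reasoned that a poor orbital match between the two partners would weigh on the barrier, and that pyramidalising C6 would add to it. The forecaster judged that the transition state would be central, with C3-C4 advanced and N2-C6 still long.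

Now for the calculation. The path runs in one stage. At the saddle point, the optimised structure has C3-C4 at 2.28 Å at the transition state. The forecast of 2.15 Å for C3-C4 proved 0.13 Å too short, which counts as a hit. At the other end of the dipole, the same structure has N2-C6 at 2.55 Å. The forecast of 2.45 Å for N2-C6 proved 0.10 Å too short, which counts as a hit.

The frontier orbitals are worth a look. Partner A brings the LUMO of partner A at -2.2 eV at B3LYP-D3(BJ)/def2-SVP, and partner B brings the HOMO of partner B at -7.0 eV at B3LYP-D3(BJ)/def2-SVP. Set side by side, the gap from the HOMO of partner A to the LUMO of partner B at B3LYP-D3(BJ)/def2-SVP, 6.8 eV, is larger than the gap from the HOMO of partner B to the LUMO of partner A at B3LYP-D3(BJ)/def2-SVP, 4.9 eV.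

Then comes the energy bill for reaching that structure. For these costs, unless something else is named, an energy here is an electronic energy at M06-2X/def2-TZVP on geometries from B3LYP-D3(BJ)/def2-SVP in the gas phase and a barrier is counted from the separated molecules. The electronic distortion energy of partner A at B3LYP-D3(BJ)/def2-SVP in the gas phase, 22.1 kcal/mol, is larger than that of partner B, 6.9 kcal/mol. Once bent into shape, the two molecules meet with an electronic interaction energy of -28.6 kcal/mol between the two distorted partners at the transition state at B3LYP-D3(BJ)/def2-SVP in the gas phase. The climb itself comes to a barrier of 9.5 kcal/mol above the separated molecules, in electronic energy at M06-2X/def2-TZVP//B3LYP-D3(BJ)/def2-SVP in the gas phase. The blind forecast of 20.0 kcal/mol for the barrier in electronic energy above the separated molecules at M06-2X/def2-TZVP//B3LYP-D3(BJ)/def2-SVP in the gas phase proved 10.5 kcal/mol too high. For the whole step, the calculation has a reaction energy that comes to -45.9 kcal/mol between the separate, relaxed molecules of the two sides, in electronic energy at M06-2X/def2-TZVP//B3LYP-D3(BJ)/def2-SVP in the gas phase.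

How far has the structure moved at the top of the climb? The bond orders are of Wiberg's kind, in the IAO basis and the charges are IAO charges, at B3LYP-D3(BJ)/def2-SVP. On the charges, partner B has given up 0.06 e of charge at the transition state, and partner A has taken up 0.06 e of charge at the transition state. The two new bonds show a bond order of 0.30 for C3-C4 at the transition state and a bond order of 0.14 for N2-C6. The double bonds of the two partners stand at a bond order of 1.47 for C3-N5 and a bond order of 1.61 for C4-C6. C3-C4 has covered 29% of the way to its product bond order, and N2-C6 has covered 15% of the way to its product bond order. The two forming bonds have made 22% of their change in bond order on average. The blind forecast that the transition state would be central does not hold: the transition state is early.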